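In `COC/[CH:2]=[CH:5]/[CH:3]=[CH2:4].N#C[C:7](C#N)=[CH2:8]>>COC[C@@H:2]1[CH:5]=[CH:3][CH2:4][CH2:8][C:7]1(C#N)C#N`, two bonds have to be made, C4-C8 and C2-C7, and as drawn none is broken outright. The drawn double bonds shift instead: C4-C3 drops to a single bond, C5-C2 drops to a single bond, C8-C7 drops to a single bond and C3-C5 rises to a double bond. The diene `[CH2:4]=[CH:3]/[CH:5]=[CH:2]/COC` supplies C2, C5, C3 and C4. The alkene `[CH2:8]=[C:7](C#N)C#N` supplies C7, which carries both cyano groups, and the methylene end C8. Closure of both new bonds gives the six-membered ring of `COC[C@@H:2]1[CH:5]=[CH:3][CH2:4][CH2:8][C:7]1(C#N)C#N`, in which C3-C5 is the one ring double bond and the methoxymethyl group and the two cyano groups stand on neighbouring ring atoms, C2 and C7.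

A second reaction, `C1CC1/[CH:2]=[CH:5]/[CH:3]=[CH2:4].N#C[C:7](C#N)=[CH2:8]>>N#C[C:7]1(C#N)[C@@H:2](C2CC2)[CH:5]=[CH:3][CH2:4][CH2:8]1`, differs in one group alone: a cyclopropyl group replaces the methoxymethyl group on C2, and the ring of `N#C[C:7]1(C#N)[CH2:8][CH2:4][CH:3]=[CH:5][C@@H:2]1C1CC1` closes through the same atoms. C2 is itself one end of the new bond C2-C7, and the varied group stands directly on that reacting atom. C4 and C8, the ends of the other new bond, each bear two hydrogen atoms in both reactions.

What does this exchange do to the barrier? How far has each new bond come at the transition state of each member? What charge does C2 bear there, and where does the step end?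

For the energies, unless something else is named, an energy here is an electronic energy at ωB97M-V/def2-TZVP on geometries from B3LYP-D3(BJ)/def2-SVP in the gas phase and a barrier is counted from the separated molecules. In the calculation, going from the cyclopropyl member to the methoxymethyl member raises the barrier in electronic energy above the separated molecules at ωB97M-V/def2-TZVP//B3LYP-D3(BJ)/def2-SVP in the gas phase by 2.4 kcal/mol, from 8.5 kcal/mol to 10.9 kcal/mol.

For the bonds and charges at the two transition states, the bond orders are of Wiberg's kind, in the IAO basis and the charges are IAO charges, at B3LYP-D3(BJ)/def2-SVP. The new bond that touches the varied group is C2-C7, and the question is how it stands against C4-C8 in each member. C4-C8 is further along than C2-C7 at the transition state of the methoxymethyl member. Turning to the cyclopropyl group, at the transition state of the cyclopropyl member, C4-C8 is further along than C2-C7. Along the path, the transition state is early in both members.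

How far have the two bonds come in each member, and what charge sits on the atoms at their ends? Set side by side, the two members are about the same in the share of its change in bond order that C4-C8 has made, the share of its change in bond order that C2-C7 has made, the charge on C4, the charge on C8 and the charge on C7, all at the transition state. One reacting atom remains, C2, the carbon that bears the varied group. The optimised structures have C2 with a charge of -0.07 e at the transition state of the methoxymethyl member, and beside it C2 with a charge of -0.05 e at the transition state of the cyclopropyl member.

Where does the step end? For the two products, the reaction energy in electronic energy between the separate, relaxed molecules of the two sides at ωB97M-V/def2-TZVP//B3LYP-D3(BJ)/def2-SVP in the gas phase for the cyclopropyl member, -47.1 kcal/mol, and that for the methoxymethyl member, -48.0 kcal/mol, are about the same. The geometries carry barriers of their own, and the barrier in electronic energy above the separated molecules at B3LYP-D3(BJ)/def2-SVP in the gas phase for the methoxymethyl member, 2.5 kcal/mol, is higher than that for the cyclopropyl member, 1.0 kcal/mol.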